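A ring of six reacting atoms at the saddle point carries every bond change of the reaction `N[C:5](O)=[CH2:8].C=C[NH:2][CH3:7]>>C=C[N:2]=[CH2:7].N[CH:5](O)[CH3:8]`. In this step, as in every member of its class, two carbon-hydrogen bonds form, a carbon-hydrogen bond breaks, a hydrogen-nitrogen bond breaks, a carbon-nitrogen single bond becomes a double bond and a carbon-carbon double bond becomes a single bond; the members are steps that start from two molecules, all from a public data set and recomputed here. Of a structure only the changing bonds, and which of them have an atom in common, decide on membership; 10 non-hydrogen atoms is the largest member's size. The ring at the saddle point runs from C5 through C8, H7, C7, N2 and H2 back to C5. The molecule `N[C:5](O)=[CH2:8]` is an enol: C5 and C8 share the carbon-carbon double bond, C5 bears a hydroxyl group and an amino group, and C8 is a methylene end. Its partner `C=C[NH:2][CH3:7]` is an amine: N2 bears a vinyl group, the hydrogen H2 and the methyl carbon C7, and H7 is one of the three hydrogens on C7. The amine supplies both hydrogens that the enol takes up, one from nitrogen and one from carbon. H2-N2 breaks and C5-H2 forms, which puts H2 on the carbon that holds the hydroxyl and amino groups. H7-C7 breaks and C8-H7 forms, which puts H7 on the methylene end. C5-C8 drops to a single bond and C7-N2 rises to a double bond. In `[CH3:8][CH:5](N)O`, C5 is a saturated carbon bearing the former H2, the hydroxyl group, the amino group and the methyl carbon C8. In `C=C[N:2]=[CH2:7]`, C7 is a methylene end doubly bonded to N2, and N2 bears the vinyl group and no hydrogen. In this class two molecules meet at the saddle point; its barriers here are measured from the separated molecules, at B3LYP-D3(BJ)/def2-SVP, on that level's own geometries and harmonic frequencies, each gas ideal at 1 atm, 298.15 K. To the electronic barrier are added the changes in zero-point energy and thermal enthalpy and the entropy term, which is minus the temperature times the change in entropy. In electronic energy the barrier is 50.1 kcal/mol, in free energy 58.8 kcal/mol: this step's correction comes to +8.7 kcal/mol. Two molecules become one unit at the saddle point, so free motion turns into vibration: the entropy term alone comes to +12.4 kcal/mol. 51 steps of the class are counted: their median correction is +8.4 kcal/mol, and four of five run from +7.5 kcal/mol to +9.2 kcal/mol; this step's correction lies inside that range. A margin of 0.9 kcal/mol around the electronic barrier plus 8.4 kcal/mol took in at least four in five of these steps: keep it for a further step. This step's own sum, 58.5 kcal/mol, misses the computed 58.8 kcal/mol by 0.3 kcal/mol: inside the margin. B3LYP-D3(BJ)/def2-SVP puts this step's electronic barrier too low: on the same geometries ωB97M-V/def2-TZVP gives 62.5 kcal/mol.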